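`C[N:9]1[C@H]2C=C[C@@H]1[CH2:8]2`

As drawn, a methyl group sits on N9 and two hydrogens, H8 among them, sit on C8: `C[N:9]1[C@H]2C=C[C@@H]1[CH2:8]2>>C[NH+:9]1[C@H]2C=C[C@@H]1[CH-:8]2`. Sorted by what happens to the bonds, this step stands with steps that start from one molecule, from two public data sets, recomputed alike, in which likewise a hydrogen-nitrogen bond forms and a carbon-hydrogen bond breaks. For the class it counts which bonds change and which of them share an atom, nothing else in the molecule; no member has more than 9 non-hydrogen atoms.

The reactant is a neutral, bridged bicyclic tertiary amine. N9 carries its methyl group and two ring carbons, and it has no hydrogen. Those two ring carbons are the bridgeheads of the skeleton, and each bears one hydrogen. Three bridges run between them: N9 alone, C8 alone, and a two-carbon bridge that holds the one carbon-carbon double bond in the molecule. The two one-atom bridges and the bridgeheads make up a four-membered ring, and each one-atom bridge makes a five-membered ring with the two-carbon bridge and the bridgeheads. N9 and C8 share no bond: a bridgehead lies between them on either side. In this step, C8-H8 breaks and N9-H8 forms, and H8 passes from carbon to nitrogen within the one molecule. In the product, N9 bears the former H8 beside its methyl group and has a formal positive charge, while C8 has one hydrogen left and a formal negative charge.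

Electronic energies in the gas phase, barriers from the minimum at the reactant end of the path; both levels on geometries from B3LYP-D3(BJ)/def2-SVP. The barrier of this step: 67.7 kcal/mol at B3LYP-D3(BJ)/def2-SVP; 68.0 kcal/mol at ωB97M-V/def2-TZVP; the move, +0.3 kcal/mol. The 223 steps of its class computed alike show -0.8 kcal/mol in the median for that change, eight of ten between -2.2 kcal/mol and +1.9 kcal/mol: this step lies inside that span. A median move of -0.8 kcal/mol is less than the scatter around it: the allowance counts for more than the median; for a next step computed alike expect the barrier at ωB97M-V/def2-TZVP within 2.7 kcal/mol of its barrier at B3LYP-D3(BJ)/def2-SVP plus the class's median: the sum lay that near in eight of ten or more of the steps counted. If nothing is added, this step's barrier at B3LYP-D3(BJ)/def2-SVP is 0.3 kcal/mol off the one at ωB97M-V/def2-TZVP; adding the median gives 66.9 kcal/mol and leaves 1.1 kcal/mol: within the allowance; for this one step adding the median widens the miss. The 223 steps counted include this step.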